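The forecaster thought at once of a fragmentation. I start where it started, with the structures. The reactant is `C[CH2:9][C@@H:8](N)[CH:3]=O`. The products are `C/[CH:9]=[CH:8]/N` and `O=[CH2:3]`. I read the changes off the drawing. H9 sits on C9 and ends on C3. C9-H9 breaks. C3-H9 forms. C8-C3 breaks. C8-C9 rises to a double bond. The reacting atoms are C9, C8, C3 and H9, and at the transition state they make a ring of four atoms.

Now the forecaster's reasoning. The forecaster pictured the hydrogen crossing only two carbons and never reaching the oxygen. It reasoned that a four-centre hydrogen shift tied to carbon-carbon cleavage is disfavoured by orbital symmetry. It expected a tight arrangement with an imbalance of charge and bond order. Barriers of this kind should, in the forecaster's view, lie very high. The forecaster thought the substituents would temper this only slightly. It reasoned that the amino group on C8 would feed its lone pair into the developing double bond. It thought the methyl group on C9 would weaken the breaking bond to hydrogen somewhat. It judged that C3 could accept the hydrogen by shifting density toward oxygen. On geometry, the forecaster reasoned that the hydrogen should sit roughly midway. It expected the breaking bond to hydrogen to be slightly the longer of the two. It guessed a central transition state.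

I turn to the calculation, geometry before energy. I take the hydrogen's new bond. The optimised saddle point has C3-H9 at 1.24 Å at the transition state, against C3-H9 at 1.12 Å at the product end of the path. The blind forecast of 1.38 Å for C3-H9 at the transition state is 0.14 Å longer than the calculated value and counts as a hit. Next, the bond that the hydrogen leaves. It starts with C9-H9 at 1.11 Å at the reactant end of the path and stands with C9-H9 at 1.59 Å at the transition state. For this length, the forecast of 1.42 Å for C9-H9 is 0.17 Å shorter than the calculated value. The hydrogen thus sits further toward C3 than the forecaster's guess of roughly midway had placed it. The carbon-carbon bond is my third item. I find C8-C3 at 1.52 Å at the reactant end of the path and C8-C3 at 1.76 Å at the transition state.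

What moves at the saddle point? The structure carries a single imaginary frequency of 1180i cm-1. Within that mode, C9-H9 makes up 72% of the stretching of the three forming and breaking bonds in the imaginary mode.

How far has each bond come? A convention is needed here: bond orders are Wiberg bond orders in the IAO basis and charges are IAO charges, at B3LYP-D3(BJ)/def2-SVP. On the hydrogen's old bond, C9-H9 stands at 74% of its change in bond order at the transition state. On its new bond, C3-H9 stands at 67% of its change in bond order. On the carbon skeleton, C8-C3 stands at 35% of its change in bond order. I note that C9-H9 is further along than C8-C3 at the transition state, and that C3-H9 is further along than C8-C3 at the transition state. The summary figure comes next: on average the three forming and breaking bonds stand at 59% of their change in bond order at the transition state. As to where the saddle point lies, the blind forecast that the transition state would be central holds: the saddle point is central.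

Only the energy remains. I fix the convention: energies are given in electronic energy at ωB97M-V/def2-TZVP//B3LYP-D3(BJ)/def2-SVP in the gas phase, unless something else is named, and a barrier is counted from the minimum at the reactant end of the path. I look at the overall change between the two ends. The computed path has a 23.4 kcal/mol reaction energy in electronic energy between the minima at the two ends of the path at ωB97M-V/def2-TZVP//B3LYP-D3(BJ)/def2-SVP in the gas phase. Then the height of the saddle point, with one functional as a check. That check is a barrier in electronic energy above the minimum at the reactant end of the path at M06-2X/def2-TZVP//B3LYP-D3(BJ)/def2-SVP in the gas phase that comes to 71.1 kcal/mol. The reference value is a barrier in electronic energy above the minimum at the reactant end of the path at ωB97M-V/def2-TZVP//B3LYP-D3(BJ)/def2-SVP in the gas phase that comes to 71.8 kcal/mol. On this number, the blind forecast of 72.0 kcal/mol for the barrier in electronic energy above the minimum at the reactant end of the path at ωB97M-V/def2-TZVP//B3LYP-D3(BJ)/def2-SVP in the gas phase lies 0.2 kcal/mol over the calculated value and counts as a hit.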